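`FC(F)(F)[C:3]([O:6][CH2:5][CH:7]=[CH2:8])=[S:2]>>FC(F)(F)[C:3](=[O:6])[S:2][CH2:8][CH:7]=[CH2:5]`

`CC(C)[C:3]([O:6][CH2:5][CH:7]=[CH2:8])=[S:2]>>CC(C)[C:3](=[O:6])[S:2][CH2:8][CH:7]=[CH2:5]`

The pair shown is made of two reactions of a single class: from left to right as drawn, a [3,3] rearrangement of an O-allylic thiono compound to the S-allylic thiolo compound, drawn as one step each time.

Both reactions share one arrangement of six atoms on the left-hand side: C3 is double-bonded to the sulfur S2 and singly bonded to the oxygen O6, and O6 carries an allyl chain of C5, C7 and C8, with C5 bonded to O6 and C7 double-bonded to the terminal carbon C8. The right-hand side of each reaction is an isomer of its left-hand side, with the allyl chain on sulfur and a carbonyl group at C3. The right-hand side has the new bond S2-C8, and O6-C5 is lost. C3-O6 rises to a double bond and S2-C3 drops to a single bond. C5-C7 rises to a double bond and C7-C8 drops to a single bond, which leaves C5 as the terminal alkene carbon. The one group that is changed is the substituent on C3: a trifluoromethyl group in the trifluoromethyl member, an isopropyl group in the isopropyl member. On both sides this group sits directly on C3, an atom whose bonds change. O6 stands between C3 and the allyl chain on the left-hand side, S2 on the right-hand side.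

Reactants and products keep the structures optimised at B3LYP-D3(BJ)/def2-SVP, at whichever level their energy is computed; both reaction energies are defined alike: the difference between the reactant and the product, each at its lowest located minimum, with the left-hand side subtracted; which member has the lower, that is the more negative, reaction energy is said only for differences above 1.0 kcal/mol; gas phase and electronic energy are common to the four reaction energies. The trifluoromethyl member has a reaction energy of -11.4 kcal/mol at B3LYP-D3(BJ)/def2-SVP, the isopropyl member one of -12.3 kcal/mol; the two differ by 0.9 kcal/mol: too close to call. The trifluoromethyl member's reaction energy at B3LYP-D3(BJ)/def2-TZVP amounts to -13.4 kcal/mol, the isopropyl member's to -15.1 kcal/mol; the two differ by 1.7 kcal/mol, with the isopropyl member the lower. The difference, the isopropyl member's reaction energy less the trifluoromethyl member's, is itself a reaction energy: that of a formal exchange, the isopropyl member's reaction run forwards and the trifluoromethyl member's run backwards. Between B3LYP-D3(BJ)/def2-SVP and B3LYP-D3(BJ)/def2-TZVP the shifts in reaction energy are -2.0 kcal/mol for the trifluoromethyl member, -2.8 kcal/mol for the isopropyl member; the difference was -0.9 kcal/mol and becomes -1.7 kcal/mol: a change of 0.8 kcal/mol. For this class the count runs over 143 pairs, which draw on 121 reactions: a reaction energy shifts by 2.5 kcal/mol in the median, a difference by 0.4 kcal/mol (sizes only); eight in ten differences change by 0.7 kcal/mol at most; for the 64 pairs that can be ranked at B3LYP-D3(BJ)/def2-SVP, the ranking at B3LYP-D3(BJ)/def2-TZVP is the same in 52, reversed in none and too close to call in 12; this pair was itself counted. If a further pair from the class is to be judged, the difference at B3LYP-D3(BJ)/def2-TZVP can be put equal to the one at B3LYP-D3(BJ)/def2-SVP, a rule that is off by 0.7 kcal/mol or less eight times out of ten; the lower member stays the lower in 52 of 64 pairs that can be ranked; one reaction energy alone shifts by 2.5 kcal/mol in the median, at least double the 0.4 kcal/mol of a difference; agreement between the two settings is counted; the accuracy of either level is a separate matter. Held against that rule, this pair's difference changes by 0.8 kcal/mol, outside the rule's 0.7 kcal/mol; no ranking can be given at B3LYP-D3(BJ)/def2-SVP; at B3LYP-D3(BJ)/def2-TZVP the isopropyl member is the lower.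

How often such an estimate holds was counted on some computed cases of the class; for further cases it may hold less often.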